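Only the structures, the bonds that change, the level, the medium and the question stood before the forecaster; no number of the calculation did. The reaction as drawn is `C[CH:2]=[N+:1]=[N-:7].CCO[CH:3]=[C:4](C)C>>CCO[C@@H:3]1[C@@H:2](C)[N:1]=[N:7][C:4]1(C)C`. As drawn, from left to right, this step is a 1,3-dipolar cycloaddition of a diazo compound to an alkene. Partner A is `C[CH:2]=[N+:1]=[N-:7]`, which bears N1, C2 and N7, and partner B is `CCO[CH:3]=[C:4](C)C`, which bears C3 and C4. C2 carries a methyl group, and N7 is the terminal nitrogen. C3 carries the ethoxy group and C4 carries two methyl groups. Two bonds form, C2-C3 and N7-C4, and the new ring holds five atoms: C2, C3, C4, N7 and N1. C3-C4 drops to a single bond, and C2-N1 drops to a single bond.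

The forecaster reasoned that the ethoxy group on C3 and the two methyl groups on C4 would donate into the double bond. It reasoned that partner A was itself a nucleophilic dipole. The forecaster judged the two partners to be electronically mismatched, and it thought that neither filled orbital would find a strongly lowered empty partner. It also reasoned that C4 had to become a quaternary ring carbon while the alkene pyramidalized. N7 should have a difficult approach to a carbon bearing two methyl groups. Both arguments were expected to raise the barrier from the complex of the two partners. For the geometry, the forecaster reasoned that C2 was the nucleophilic end of the dipole and that C3 was the more accessible alkene carbon. The two methyl groups on C4 were expected to hold N7 at a greater distance from C4 than C2 from C3. The forecaster expected the transition state to lie in the middle of the path, given the barrier and the partly formed bonds.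

The optimised saddle point has a single imaginary frequency of 491i cm-1, and the path has a single stage. In the motion across that saddle point, of the stretching of the two forming bonds in the imaginary mode, C2-C3 makes up 60%. The optimised structure has a C2-C3 distance of 2.22 Å at the transition state. The forecast of 2.20 Å for C2-C3 was 0.02 Å too short, which counts as a hit. The other forming bond has an N7-C4 distance of 2.31 Å. The forecast of 2.45 Å for N7-C4 was 0.14 Å too long, which counts as a hit. The closed ring has a C2-C3 distance of 1.54 Å at the product end of the path and an N7-C4 distance of 1.50 Å.

The charges are IAO charges and the bond orders are of Wiberg's kind, in the IAO basis, at B3LYP-D3(BJ)/def2-SVP. On that footing the saddle point carries a bond order of 0.34 for C2-C3 at the transition state and a bond order of 0.27 for N7-C4. The bonds of the two partners carry a bond order of 1.28 for C2-N1, a bond order of 1.51 for C3-C4 and a bond order of 2.25 for N1-N7. Measured along the path, C2-C3 stands at 35% of its change in bond order, and N7-C4 stands at 29% of its change in bond order. On average the two forming bonds stand at 32% of their change in bond order, with a synchronicity of 0.89 at the transition state. The blind forecast that the transition state would be central does not hold: this is an early transition state.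

The next question is how the electrons of the two partners meet. Between the partners, partner A has given up 0.06 e of charge at the transition state, and partner B has taken up 0.06 e of charge at the transition state. At the carbon end of the dipole, the path starts with C2 with a charge of -0.24 e at the reactant end of the path, and the saddle point has C2 with a charge of -0.11 e at the transition state. At the nitrogen end, the path starts with N7 with a charge of -0.19 e at the reactant end of the path, and the saddle point has N7 with a charge of -0.13 e at the transition state.

The setting, unless another is named: free energy (harmonic, 1 M), ωB97M-V/def2-TZVP//B3LYP-D3(BJ)/def2-SVP, the gas phase, with a barrier measured from the complex of the two partners. Partner A has the HOMO of partner A at -5.7 eV at B3LYP-D3(BJ)/def2-SVP and the LUMO of partner A at -1.2 eV at B3LYP-D3(BJ)/def2-SVP. Partner B has the HOMO of partner B at -5.6 eV at B3LYP-D3(BJ)/def2-SVP and the LUMO of partner B at 1.0 eV at B3LYP-D3(BJ)/def2-SVP. The gap from the HOMO of partner A to the LUMO of partner B at B3LYP-D3(BJ)/def2-SVP, 6.7 eV, is larger than the gap from the HOMO of partner B to the LUMO of partner A at B3LYP-D3(BJ)/def2-SVP, 4.4 eV.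

Reaching the saddle point has a price in both molecules. The electronic distortion energy of partner B at B3LYP-D3(BJ)/def2-SVP in the gas phase, 10.3 kcal/mol, is smaller than that of partner A, 19.9 kcal/mol. The 19.9 kcal/mol of electronic energy to distort partner A, the 10.3 kcal/mol of electronic energy to distort partner B and the electronic interaction energy of -14.9 kcal/mol between them add up to the barrier of 15.3 kcal/mol in electronic energy above the separated molecules at B3LYP-D3(BJ)/def2-SVP in the gas phase. Closing the ring comes with a -24.9 kcal/mol reaction energy at ωB97M-V/def2-TZVP//B3LYP-D3(BJ)/def2-SVP in the gas phase, in free energy (harmonic, 1 M), between the minima at the two ends of the path. The step itself carries a barrier of 27.6 kcal/mol at ωB97M-V/def2-TZVP//B3LYP-D3(BJ)/def2-SVP in the gas phase, in free energy (harmonic, 1 M), above the complex of the two partners. The blind forecast of 30.0 kcal/mol for the barrier in free energy (harmonic, 1 M) above the complex of the two partners at ωB97M-V/def2-TZVP//B3LYP-D3(BJ)/def2-SVP in the gas phase was 2.4 kcal/mol too high.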